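`C=[C:2](C/[C:6](O)=[CH:4]/N)[O:9]C`

As drawn, C2 carries a methoxy group through O9 and a terminal methylene by a double bond, C6 carries a hydroxyl group, C4 carries an amino group and one hydrogen, and a methylene link joins C2 to C6, in the reaction `C=[C:2](C/[C:6](O)=[CH:4]/N)[O:9]C>>C=[C:2]1C[C@:6]1(O)[C@@H:4](N)[O:9]C`. This step is classed by the bonds that change in it: a carbon-carbon bond forms, a carbon-oxygen bond forms, a carbon-oxygen bond breaks and a carbon-carbon double bond becomes a single bond; the other members are steps that start from one molecule, taken from a public data set and computed anew, that share this pattern. Of a structure only the changing bonds, and which of them have an atom in common, decide on membership; 10 non-hydrogen atoms is the largest member's size. The reactant is an open chain of five carbon atoms with two carbon-carbon double bonds: the terminal one at C2 and the internal one, C6-C4, between the carbons that bear the hydroxyl and amino groups. Along the chain, four bonds separate O9 from C4. C6-C2 forms and closes a three-membered carbocycle of C2, C6 and the methylene link. C2-O9 breaks and C4-O9 forms, and the methoxy group changes carbon. C6-C4 drops to a single bond. At the saddle point the reacting atoms C2, C6, C4 and O9 form a ring of four atoms. In the product, C2 is a ring carbon with an exocyclic double bond and no oxygen; C6 is a ring carbon bearing the hydroxyl group and C4; and C4, outside the ring, bears the amino group, the methoxy group and one hydrogen. On geometries from B3LYP-D3(BJ)/def2-SVP throughout: electronic energies in the gas phase, with barriers from the minimum at the reactant end of the path. This step's barrier reads 82.8 kcal/mol at B3LYP-D3(BJ)/def2-SVP and 86.1 kcal/mol at ωB97M-V/def2-TZVP, a move by +3.3 kcal/mol. Of its class 125 steps are computed alike: for them that move has a median of +0.1 kcal/mol, and eight of ten lie between -1.9 kcal/mol and +3.1 kcal/mol: this step lies over the upper end of that span. A small median move, +0.1 kcal/mol: the allowance is what to mind; for a next step computed alike expect the barrier at ωB97M-V/def2-TZVP within 3.0 kcal/mol of its barrier at B3LYP-D3(BJ)/def2-SVP plus the class's median: it held in eight of ten or more of these steps. For this step the sum of 82.8 kcal/mol and the median is 82.9 kcal/mol; the barrier at ωB97M-V/def2-TZVP is 86.1 kcal/mol, 3.2 kcal/mol away, outside the allowance; without the median the distance is 3.3 kcal/mol. This step is itself among the 125 steps counted.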